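Look at the two bridgehead carbons in `CO[C:8]1=[C:5](C)[C@@H:2]2[CH:4]=[CH:7][C@H:10]1[C:11](=O)[O:3]2>>O=[C:11]=[O:3].CO[c:8]1[cH:10][cH:7][cH:4][cH:2][c:5]1C`. C10 carries a hydrogen and is bonded to the lactone carbonyl carbon C11, with the methoxy group on its neighbour C8. C2 carries a hydrogen and is bonded to the ring oxygen O3, with the methyl group on its neighbour C5. As drawn, from left to right, this step is a retro-Diels-Alder loss of carbon dioxide from the bicyclic adduct of a 2-pyrone and an alkyne. Three bridges join C2 and C10: the lactone link through O3 and C11, the plain alkene link through C4 and C7, and the substituted alkene link through C5 and C8. Two bonds break, C10-C11 and C2-O3. The lactone link leaves as carbon dioxide and O3-C11 rises to a double bond, which gives C11 two doubly bonded oxygens. The six carbons C2, C4, C7, C10, C8 and C5 now form a new benzene ring, in which C2 and C10 each bear one hydrogen and two ring neighbours. On geometries from B3LYP-D3(BJ)/def2-SVP throughout: electronic energies in the gas phase, with barriers from the reactant at its lowest located minimum. This step's barrier reads 10.7 kcal/mol at B3LYP-D3(BJ)/def2-SVP and 15.0 kcal/mol at ωB97M-V/def2-TZVP, a move by +4.3 kcal/mol. In its class, 357 steps computed alike, the same change comes to +4.8 kcal/mol in the median and to between +4.3 kcal/mol and +5.3 kcal/mol in eight of ten: this step lies at the lower edge of that span. Add the class's median to a barrier at B3LYP-D3(BJ)/def2-SVP: in eight of ten or more of these steps the sum lay within 0.5 kcal/mol of the barrier at ωB97M-V/def2-TZVP; on a next step of the class allow for as much. For this step the sum of 10.7 kcal/mol and the median is 15.5 kcal/mol; the barrier at ωB97M-V/def2-TZVP is 15.0 kcal/mol, 0.5 kcal/mol away, within the allowance; without the median the distance is 4.3 kcal/mol. This step belongs to the 357 steps counted.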